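`C/[N:4]=[C:6](C)/[CH:8]=[C:2](/C1OCCO1)[CH3:1]`

We have one bond to make and one to break: H1-N4 forms and H1-C1 breaks, in `C/[N:4]=[C:6](C)/[CH:8]=[C:2](/C1OCCO1)[CH3:1]>>C[NH:4]/[C:6](C)=[CH:8]\[C:2](C1OCCO1)=[CH2:1]`. The step drawn here, read from left to right, is a [1,5] sigmatropic shift of hydrogen from a methyl group, cis to the imine carbon and facing the lone pair of nitrogen, to the nitrogen of a 1-azadiene, giving a dienamine. Let us walk along the chain on the board. H1 starts on C1, the methyl carbon on C2, and it ends on N4, which also carries a methyl group of its own. Between C1 and N4 stand C2, C8 and C6, and every link of that chain is redrawn. C1-C2 rises to a double bond. C2-C8 drops to a single bond. C8-C6 rises to a double bond. C6-N4 drops to a single bond. C2 keeps its five-membered ring with two oxygen atoms, and C6 keeps its methyl group, in both structures.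

Now we want one number for the saddle point of this step, and that raises questions of its own. How high is it? From which starting point do we count? What happens to the number when we keep the geometries and change the level? And what happens when we put a continuum around the molecule?

Before any energy, we fix the convention: the level is ωB97M-V/def2-TZVP//B3LYP-D3(BJ)/def2-SVP in the gas phase, the energies are given in electronic energy and a barrier is counted from the reactant at its lowest located minimum, unless something else is named. The calculation finds a barrier that comes to 28.3 kcal/mol above the reactant at its lowest located minimum, in electronic energy at ωB97M-V/def2-TZVP//B3LYP-D3(BJ)/def2-SVP in the gas phase. We can also start the count from the minimum at the reactant end of the path, and there we have a barrier that comes to 28.3 kcal/mol above the minimum at the reactant end of the path, in electronic energy at ωB97M-V/def2-TZVP//B3LYP-D3(BJ)/def2-SVP in the gas phase.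

Next we keep the geometries and change the level. The barrier in electronic energy above the reactant at its lowest located minimum in the gas phase, always with the saddle point and the minima on both sides as optimised at B3LYP-D3(BJ)/def2-SVP, comes to 23.9 kcal/mol at B3LYP-D3(BJ)/def2-SVP, 29.5 kcal/mol at M06-2X/6-31G(d), 27.3 kcal/mol at ωB97X-D/6-311+G(d,p), 25.5 kcal/mol at ωB97X-D/def2-SVP and 28.3 kcal/mol at ωB97M-V/def2-TZVP. Each of these can now be paired with the level that produced the geometries. For the first pair, going from B3LYP-D3(BJ)/def2-SVP to ωB97X-D/def2-SVP//B3LYP-D3(BJ)/def2-SVP, in electronic energy in the gas phase, raises the barrier, counted from the reactant at its lowest located minimum, by 1.6 kcal/mol. For the second pair, going from B3LYP-D3(BJ)/def2-SVP to ωB97X-D/6-311+G(d,p)//B3LYP-D3(BJ)/def2-SVP, in electronic energy in the gas phase, raises the barrier, counted from the reactant at its lowest located minimum, by 3.4 kcal/mol. For the third pair, going from B3LYP-D3(BJ)/def2-SVP to M06-2X/6-31G(d)//B3LYP-D3(BJ)/def2-SVP, in electronic energy in the gas phase, raises the barrier, counted from the reactant at its lowest located minimum, by 5.6 kcal/mol.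

Finally, we ask whether the number moves. Going from the gas phase to a conductor-like polarizable continuum model of acetonitrile at B3LYP-D3(BJ)/def2-SVP, in electronic energy, moves the barrier, counted from the reactant at its lowest located minimum, by 0.0 kcal/mol: the two values count as about the same. We stay with that medium and switch the model: going from the gas phase to the SMD (solvation model based on density) continuum model of acetonitrile at B3LYP-D3(BJ)/def2-SVP, in electronic energy, moves the barrier, counted from the reactant at its lowest located minimum, by 0.1 kcal/mol: the two values count as about the same. Then we change the medium: going from the gas phase to a conductor-like polarizable continuum model of toluene at B3LYP-D3(BJ)/def2-SVP, in electronic energy, moves the barrier, counted from the reactant at its lowest located minimum, by 0.0 kcal/mol: the two values count as about the same. To close the media, going from the gas phase to the SMD (solvation model based on density) continuum model of toluene at B3LYP-D3(BJ)/def2-SVP, in electronic energy, moves the barrier, counted from the reactant at its lowest located minimum, by 0.0 kcal/mol: the two values count as about the same.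

Where does the step lead? The step has a reaction energy of 1.4 kcal/mol between the minima at the two ends of the path, in electronic energy at B3LYP-D3(BJ)/def2-SVP in the gas phase. The path has a reaction energy of 2.7 kcal/mol between the minima at the two ends of the path, in electronic energy at ωB97M-V/def2-TZVP//B3LYP-D3(BJ)/def2-SVP in the gas phase.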